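`CO[c:5]1[cH:6][cH:4]oc(=O)[cH:3]1.CO[C:7]#[C:2]C>>CO[C:5]1=[CH:6][C@@H:4]2OC(=O)[C@H:3]1[C:2](C)=[C:7]2OC`

`CO[c:5]1[cH:6][cH:4]oc(=O)[cH:3]1.C[C:2]#[C:7]C(F)(F)F>>CO[C:5]1=[CH:6][C@H:4]2OC(=O)[C@@H:3]1[C:2](C)=[C:7]2C(F)(F)F`

The pair shown is made of two reactions of a single class: from left to right as drawn, a Diels-Alder reaction of a 2-pyrone with an alkyne each time.

Same in both members: the left-hand side starts from one pyrone, a six-membered ring of five carbons and one oxygen, with a carbonyl group beside that oxygen. In this ring C4 is bonded to the ring oxygen, C3 to the carbonyl carbon, and C5, which carries a methoxy group, stands between C3 and C6. The second molecule on the left is an alkyne, with C2 triple-bonded to C7 and a methyl group on C2.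

The right-hand side of each member is one bicyclic molecule. C3 and C4 are its bridgeheads, joined by three bridges: C5 and C6; C2 and C7; and the carbonyl carbon with the ring oxygen.

Two new bonds appear on the right in both members: C3-C2 forms and C4-C7 forms. No bond breaks outright. C3-C5 drops to a single bond. C6-C4 drops to a single bond. C5-C6 rises to a double bond. C2-C7 drops from triple to double.

The one group changed is the one on C7: methoxy in the methoxy member, trifluoromethyl in the trifluoromethyl member. On both sides it sits directly on an atom whose bonds change. On the left that atom is the alkyne carbon C7. On the right C7 is bonded to C4 and double-bonded to C2.

Lower means further towards the negative; at 1.0 kcal/mol or less apart, two reaction energies are too close to call; the reaction energies compared are electronic ones, from the single level B3LYP-D3(BJ)/def2-SVP; the same structures, those optimised in the gas phase, are used in both media; a reaction energy is, for both members, the difference between the separate, relaxed molecules of the two sides, left-hand side subtracted from right-hand side. For the reaction energy in the gas phase the calculation returns -39.8 kcal/mol for the methoxy member and -38.0 kcal/mol for the trifluoromethyl member; the methoxy member's reaction energy is the lower of the two, by 1.8 kcal/mol. The methoxy member's reaction energy in a conductor-like polarizable continuum model of acetonitrile amounts to -37.5 kcal/mol, the trifluoromethyl member's to -35.7 kcal/mol; the two differ by 1.8 kcal/mol, with the methoxy member the lower. On paper, the trifluoromethyl member's reaction forwards and the methoxy member's backwards add up to an exchange, whose energy is the trifluoromethyl member's reaction energy less the methoxy member's. As the medium changes, the methoxy member's reaction energy shifts by +2.3 kcal/mol, the trifluoromethyl member's by +2.3 kcal/mol: the difference stays at +1.8 kcal/mol, the same to the tenth. The count for this class covers 533 pairs built from 315 reactions: the median shift of a reaction energy is 2.0 kcal/mol in size, the median change of a difference 0.5 kcal/mol; eight in ten differences change by 0.9 kcal/mol or less; 414 pairs can be ranked in the gas phase, and in the conductor-like model of acetonitrile the ranking is unchanged in 383, reversed in none and lost, as too close, in 31; this pair is part of that count. For a pair of the class that was not counted, estimate the difference in the conductor-like model of acetonitrile by the one in the gas phase; eight times out of ten the two lie within 0.9 kcal/mol; the lower member stays the lower in 383 of 414 pairs that can be ranked; the 0.5 kcal/mol of a difference compares with 2.0 kcal/mol for a reaction energy on its own: at least double; agreement between the two settings is counted; the accuracy of the continuum model is a separate matter. In this pair the difference is the same to the tenth at both settings, within the rule's 0.9 kcal/mol; in the gas phase as in the conductor-like model of acetonitrile, the lower reaction energy belongs to the methoxy member.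

How often such an estimate holds was counted on some computed cases of the class; for further cases it may hold less often.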